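How high is the barrier in this step? We put the drawing on the board and read it before we touch any energy.

`[Pd:1]([C@H:4]([CH2:6]c1c2n(nc1)c(cc(-c1ccccc1)n2)NCc1cccnc1)C(OC)=O)(<-[P:3](C(C)(C)C)(C(C)(C)C)C(C)(C)C)[Br:5]>>[PdH:1]<-1([Br:5])(<-[CH:4](=[CH:6]1c1cnn2c(cc(nc21)-c1ccccc1)NCc1cccnc1)C(OC)=O)<-[P:3](C(C)(C)C)(C(C)(C)C)C(C)(C)C`

In kind, the step is a beta-hydride elimination at palladium. Let us say at once where our figures come from. A neural network potential named OrbMol v2 supplied energies and geometries. Now we read the board from the metal outward. The chain runs from Pd1 to C4 and on to C6. C4 carries a methyl ester. C6 carries H6 and a fused bicyclic heteroaromatic core, and that core bears a phenyl group and a pyridylmethylamino arm. At the start Pd1 bears tri-tert-butylphosphine and bromide. As drawn, Pd1-H6 forms, and C6-H6 breaks; C6 joins Pd1 as part of the bound alkene. At the end the drawing has C4 and C6 as an alkene, with the ester on C4 and the fused core on C6.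

The drawing leaves some questions open, and we take them in turn. Does the metal already feel H6 at the start? The drawing leaves it out, but at the start H6 and C6 are already held by Pd1, an agostic contact. Where do the partners sit around Pd1? On Pd1, C4 lies opposite P3 at the start and the former H6 opposite Br5 at the end, and no rearranged form was computed. How do the alkene substituents stand? At the end the two groups on the bound alkene stand on opposite sides of the double bond.

Now we follow the shape through the step. How far has H6 travelled by the transition state? In the reactant form C6-H6 is 1.21 Å, at the saddle point 1.68 Å. Pd1-H6 runs from 1.54 Å at the transition state to 1.51 Å in the product form. What does the metal do with the carbons? In the reactant form Pd1-C6 is 2.32 Å, at the saddle point 2.27 Å. Pd1-C4 passes from 2.04 Å in the reactant form to 2.16 Å at the saddle and to 2.32 Å in the product form. Which way does the carbon frame go as the alkene appears? In the reactant form C4-C6 is 1.49 Å, at the saddle point 1.41 Å, in the product form 1.36 Å. What of the ligands that stay on the metal throughout? Pd1-P3 reads 2.34 Å in the transition state, against 2.40 Å in the reactant form and 2.28 Å in the product form. Pd1-Br5 passes from 2.47 Å in the reactant form to 2.52 Å at the transition state and to 2.56 Å in the product form. And the angle at the metal? At the saddle point the angle C4-Pd1-Br5 comes to 89°; it is 90° in the reactant form and 82° in the product form.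

OrbMol v2 approximates ωB97M-V/def2-TZVPD; a small network trained at that level on similar steps corrected the electronic energies. With that in hand, we come back to our opening question. Gas-phase electronic energy is meant, counted from the starting minimum, unless noted. The path passes a saddle point 3.6 kcal/mol above the start in electronic energy, and the step carries a free energy barrier of 2.1 kcal/mol at 298 K and one atmosphere (low modes after Grimme). The path started from one initial conformer. The end lies 1.5 kcal/mol above the start in electronic energy. Thermal terms were taken from the uncorrected potential. The free energy of the step at 298 K comes to 0.7 kcal/mol. Electronic energies contain no zero-point energy, and a hydrogen moves in this step. Before we put the pen down, we add one caution to the board: in one direction, forward or back, the barrier is near the error of the method.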